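When `N#CC[N:3]=[N+:4]=[N-:5]` meets `[CH2:6]=[CH:7][N+](=O)[O-]`, which end of the azide bonds to the carbon that carries the nitro group?

Begin with what the drawings settle. The azide is a chain of three nitrogens: N3 carries the cyanomethyl group, N4 stands in the middle and N5 is the terminal atom. The alkene has two carbons: C7 carries the nitro group and C6 is the methylene end. Each end of the azide must bond to one carbon, and a ring of five atoms closes. Two pairings exist. In the substituted carbon at terminal nitrogen path, N5 bonds to C7 and N3 bonds to C6: `N#CC[N:3]=[N+:4]=[N-:5].O=[N+]([O-])[CH:7]=[CH2:6]>>N#CC[N:3]1[N:4]=[N:5][C@H:7]([N+](=O)[O-])[CH2:6]1`. In the substituted carbon at substituted nitrogen path, N3 bonds to C7 and N5 bonds to C6: `N#CC[N:3]=[N+:4]=[N-:5].O=[N+]([O-])[CH:7]=[CH2:6]>>N#CC[N:3]1[N:4]=[N:5][CH2:6][C@H:7]1[N+](=O)[O-]`. On both paths two new bonds form, N3-N4 drops to a single bond and the bond between C6 and C7 drops to a single bond.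

What has to be known? Three things: how the new bonds stand at each transition state, how high each transition state lies, and what separates the two.

Take the substituted carbon at terminal nitrogen path. The reacting atoms form a ring of five atoms at its saddle point. How long are the two forming distances? N5-C7 at the transition state of the substituted carbon at terminal nitrogen path, 2.24 Å, is longer than N3-C6, 2.01 Å.

The rival path has the same five-membered ring of reacting atoms. Does it show the same kind of difference, with the bonds exchanged? N3-C7 at the transition state of the substituted carbon at substituted nitrogen path, 2.13 Å, is longer than N5-C6, 2.03 Å.

A distance is no energy, though. The height of each saddle point above one common zero is still needed. What follows is electronic energy at ωB97M-V/def2-TZVP on geometries from B3LYP-D3(BJ)/def2-SVP in the gas phase wherever nothing else is named, with each barrier counted from the separated molecules. For this pair of paths, from the substituted carbon at substituted nitrogen path to the substituted carbon at terminal nitrogen path the barrier in electronic energy above the separated molecules at ωB97M-V/def2-TZVP//B3LYP-D3(BJ)/def2-SVP in the gas phase goes down by 1.3 kcal/mol, from 16.8 kcal/mol to 15.5 kcal/mol. On these barriers, the substituted carbon at terminal nitrogen path is favoured over the substituted carbon at substituted nitrogen path, of the paths computed.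

What sets the two saddle points apart? Before any answer, the terms need defining: the bond orders are of Wiberg's kind, in the IAO basis and the charges are IAO charges, at B3LYP-D3(BJ)/def2-SVP. Where on the way to the products do the saddle points stand? The transition state is early in both paths. Next, the nitrogens at the ends of the azide: the two paths are about the same in the charge on N3 and the charge on N5, all at the transition state.

That leaves the two carbons. On the substituted carbon at terminal nitrogen path the calculation places -0.22 e on C6 at the transition state of the substituted carbon at terminal nitrogen path and -0.13 e on C7. On the substituted carbon at substituted nitrogen path it places -0.07 e on C7 at the transition state of the substituted carbon at substituted nitrogen path and -0.27 e on C6.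

What of the products, once each ring has closed? The reaction energy in electronic energy between the separate, relaxed molecules of the two sides at ωB97M-V/def2-TZVP//B3LYP-D3(BJ)/def2-SVP in the gas phase on the substituted carbon at terminal nitrogen path, -30.6 kcal/mol, is higher than that on the substituted carbon at substituted nitrogen path, -33.7 kcal/mol.

One question remains: what do the two barriers come to at the level used for the geometries? The barrier in electronic energy above the separated molecules at B3LYP-D3(BJ)/def2-SVP in the gas phase on the substituted carbon at substituted nitrogen path, 10.3 kcal/mol, and that on the substituted carbon at terminal nitrogen path, 10.2 kcal/mol, are about the same.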